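What happens to the bonds in `C=[C:9]1[C:4](=O)[O:5][CH2:3]1>>C=[C:9]=[CH2:3].O=[C:4]=[O:5]`, and how large is the barrier of this step?

Begin with the ring of atoms in which the bonds change: at the saddle point C3, O5, C4 and C9 form a ring of four atoms. In this step a carbon-carbon bond breaks, a carbon-oxygen bond breaks, a carbon-carbon single bond becomes a double bond and a carbon-oxygen single bond becomes a double bond; the steps of its class, steps that start from one molecule, taken from two public data sets and computed anew, all share this pattern of bonds between the same elements. In the steps of one class the same bonds change and the same ones share an atom; the members have at most 9 non-hydrogen atoms.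

The reactant `C=[C:9]1[CH2:3][O:5][C:4]1=O` is a four-membered lactone. C4 is its carbonyl carbon: it carries a doubly bonded oxygen and is joined to O5 and C9. O5 is the ring oxygen, bonded to C4 and C3. C3 is a methylene carbon between O5 and C9. C9 carries a methylene group by an exocyclic double bond and has single bonds to C4 and C3. In the step, C4-C9 breaks and C3-O5 breaks, and two molecules stand in place of the ring. C3-C9 rises to a double bond, and C4-O5 rises to a double bond. The products are the allene `C=[C:9]=[CH2:3]`, in which C9 now bears two double bonds, one of them to C3, and carbon dioxide `O=[C:4]=[O:5]`, in which C4 bears two double bonds to oxygen.

In this class one molecule passes through the saddle point; its barriers here are measured from the minimum at the reactant end of the path, at B3LYP-D3(BJ)/def2-SVP, gas phase, on that level's own geometries and harmonic frequencies. Vibrations keep half a quantum each even at absolute zero: the zero-point energy; its change on the way to the saddle point goes into the barrier. -3.6 kcal/mol: that is the correction of this step, whose barrier is 49.1 kcal/mol in electronic energy and 45.5 kcal/mol with zero-point energy. Four in five of 90 counted steps of the class show a correction from -4.0 kcal/mol to -2.4 kcal/mol, median -3.1 kcal/mol; this step's correction lies inside that range. With only the electronic barrier of a further step in hand: take off 3.1 kcal/mol, keep 0.9 kcal/mol as margin; at least four of five counted steps lay inside. On this step the rule predicts 46.0 kcal/mol, the calculation finds 45.5 kcal/mol, 0.5 kcal/mol away, inside the margin.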